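`C[c:6]1[cH:3][cH:8]oc(=O)[cH:7]1.FC(F)(F)[C:5]#[CH:2]`

We have two bonds to make here, C7-C2 and C8-C5, in `C[c:6]1[cH:3][cH:8]oc(=O)[cH:7]1.FC(F)(F)[C:5]#[CH:2]>>C[C:6]1=[CH:3][C@@H:8]2OC(=O)[C@H:7]1[CH:2]=[C:5]2C(F)(F)F`. Nothing is drawn as breaking, and the other changes lie among bonds already there: C6-C3 rises to a double bond, while C7-C6 drops to a single bond, and so does C3-C8. Now C2-C5, the triple bond of the alkyne, is a double bond in the product. C5 carries the trifluoromethyl group and joins C8, the carbon bonded to the ring oxygen; C2 carries a hydrogen and joins C7, the carbon next to the carbonyl.

The step drawn here, read from left to right, is a Diels-Alder reaction of a 2-pyrone with an alkyne.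

Between those two ends stands a saddle point, and we want to talk about its height. How high is it? In what kind of energy, and counted from where? How far does the number move when we keep the structures and change the method? And what happens when we wrap the molecules in a continuum?

We fix a convention: unless something else is named, an energy here is an electronic energy at ωB97M-V/def2-TZVP on geometries from B3LYP-D3(BJ)/def2-SVP in the gas phase, and a barrier is counted from the separated molecules. The calculation places the saddle point at a barrier of 19.7 kcal/mol above the separated molecules, in electronic energy at ωB97M-V/def2-TZVP//B3LYP-D3(BJ)/def2-SVP in the gas phase.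

Now the same structures go through other methods: the barrier in electronic energy above the separated molecules in the gas phase, always with the saddle point and the minima on both sides as optimised at B3LYP-D3(BJ)/def2-SVP, comes to 15.3 kcal/mol at B3LYP-D3(BJ)/def2-SVP, 23.1 kcal/mol at B3LYP/6-31G(d), 14.6 kcal/mol at B3LYP-D3(BJ)/6-31G(d), 18.0 kcal/mol at M06-2X/6-311+G(d,p) and 19.7 kcal/mol at ωB97M-V/def2-TZVP. Each shift deserves its own line on the board. Set against B3LYP-D3(BJ)/def2-SVP, B3LYP/6-31G(d)//B3LYP-D3(BJ)/def2-SVP raises the barrier, counted from the separated molecules, by 7.8 kcal/mol, both in electronic energy in the gas phase. Beside that goes a second entry: set against B3LYP-D3(BJ)/def2-SVP, B3LYP-D3(BJ)/6-31G(d)//B3LYP-D3(BJ)/def2-SVP moves the barrier, counted from the separated molecules, by 0.7 kcal/mol, which counts as about the same, both in electronic energy in the gas phase. The third entry runs like this: set against B3LYP-D3(BJ)/def2-SVP, M06-2X/6-311+G(d,p)//B3LYP-D3(BJ)/def2-SVP raises the barrier, counted from the separated molecules, by 2.7 kcal/mol, both in electronic energy in the gas phase.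

Last come the continuum models, and we begin with one of them: going from the gas phase to the SMD (solvation model based on density) continuum model of acetonitrile at B3LYP-D3(BJ)/def2-SVP, in electronic energy, moves the barrier, counted from the separated molecules, by 0.1 kcal/mol, which counts as about the same. We write two further entries beside it: going from the gas phase to a conductor-like polarizable continuum model of toluene at B3LYP-D3(BJ)/def2-SVP, in electronic energy, moves the barrier, counted from the separated molecules, by 0.5 kcal/mol, which counts as about the same; and going from the gas phase to the SMD (solvation model based on density) continuum model of toluene at B3LYP-D3(BJ)/def2-SVP, in electronic energy, moves the barrier, counted from the separated molecules, by 0.2 kcal/mol, which counts as about the same.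

Where does the step lead? The step shows a reaction energy of -36.4 kcal/mol between the minima at the two ends of the path, in electronic energy at B3LYP-D3(BJ)/def2-SVP in the gas phase. We also get a reaction energy of -39.8 kcal/mol between the minima at the two ends of the path, in electronic energy at ωB97M-V/def2-TZVP//B3LYP-D3(BJ)/def2-SVP in the gas phase.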